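I start with what is drawn: `COC(OC)[C@@H:9]1[CH:3]=[CH:4][C:6]1=O>>COC(OC)/[CH:9]=[CH:3]/[CH:4]=[C:6]=O`. The reactant holds a four-membered ring with a ketone in it. C6 carries the carbonyl oxygen. C9 sits next to C6 and bears one hydrogen and a dimethoxymethyl group. C3 and C4 share the ring double bond, and C4 is bonded to C6.

The step drawn here, read from left to right, is an electrocyclic ring opening of a cyclobutenone to a vinylketene.

I read the changes off the two sides. C6-C9 breaks, and the ring is open. C4-C3 drops to a single bond. C6-C4 rises to a double bond. C3-C9 rises to a double bond. The oxygen stays on C6, and the dimethoxymethyl group stays on C9.

Now my questions. How high is the saddle point on this path? What number do I get for each kind of energy? Which way does each correction go?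

I fix my convention: energies are given in electronic energy at ωB97M-V/def2-TZVP//B3LYP-D3(BJ)/def2-SVP in the gas phase and a barrier is counted from the reactant at its lowest located minimum, unless something else is named. I begin with the bare electronic energy. The step has a barrier that comes to 26.3 kcal/mol above the reactant at its lowest located minimum, in electronic energy at ωB97M-V/def2-TZVP//B3LYP-D3(BJ)/def2-SVP in the gas phase.

Zero-point energy is my next stop. Here the step has a barrier that comes to 24.5 kcal/mol above the reactant at its lowest located minimum, in electronic energy with zero-point energy at ωB97M-V/def2-TZVP//B3LYP-D3(BJ)/def2-SVP in the gas phase.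

The enthalpy of activation is the heat content of the saddle point minus that of the reactant, taken at constant pressure. The calculation places the step at a barrier that comes to 24.5 kcal/mol above the reactant at its lowest located minimum, in enthalpy at ωB97M-V/def2-TZVP//B3LYP-D3(BJ)/def2-SVP in the gas phase.

Now I move to free energy, with all modes harmonic. The step shows a barrier that comes to 24.3 kcal/mol above the reactant at its lowest located minimum, in free energy (harmonic, 1 atm) at ωB97M-V/def2-TZVP//B3LYP-D3(BJ)/def2-SVP in the gas phase.

I turn to the treatment of the low modes. That leaves me with a barrier that comes to 24.4 kcal/mol above the reactant at its lowest located minimum, in free energy (low modes after Grimme, 1 atm) at ωB97M-V/def2-TZVP//B3LYP-D3(BJ)/def2-SVP in the gas phase.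

The standard state is my last switch. With harmonic modes I write down a barrier that comes to 24.3 kcal/mol above the reactant at its lowest located minimum, in free energy (harmonic, 1 M) at ωB97M-V/def2-TZVP//B3LYP-D3(BJ)/def2-SVP in the gas phase. With the low modes treated as before I write down a barrier that comes to 24.4 kcal/mol above the reactant at its lowest located minimum, in free energy (low modes after Grimme, 1 M) at ωB97M-V/def2-TZVP//B3LYP-D3(BJ)/def2-SVP in the gas phase.

Where does the step lead?

The step has a reaction energy that comes to -2.4 kcal/mol between the minima at the two ends of the path, in electronic energy at ωB97M-V/def2-TZVP//B3LYP-D3(BJ)/def2-SVP in the gas phase.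

The calculation also finds a reaction energy that comes to -4.3 kcal/mol between the minima at the two ends of the path, in electronic energy at B3LYP-D3(BJ)/def2-SVP in the gas phase.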